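The methyl member: `CC1(C)C[C@H:6]2[C:8](=O)[O:5][C@@H:7]1[CH:9]=[CH:2]2>>O=[C:8]=[O:5].CC1(C)C[CH:6]=[CH:2][CH:9]=[CH:7]1`

The acetyl(methyl)amino member: `CC(=O)N(C)[C@]1(C)C[C@H:6]2[C:8](=O)[O:5][C@@H:7]1[CH:9]=[CH:2]2>>O=[C:8]=[O:5].CC(=O)N(C)[C@]1(C)C[CH:6]=[CH:2][CH:9]=[CH:7]1`

As drawn, from left to right, either reaction is a retro-Diels-Alder loss of carbon dioxide from the bicyclic adduct of a 2-pyrone and an alkene.

The two structures differ in one group. The quaternary ring carbon bonded to C7 bears two methyl groups in the methyl member; in the acetyl(methyl)amino member it bears one methyl group and the acetyl(methyl)amino group, attached through its nitrogen. This quaternary carbon is not a reacting atom. It stands next to C7, and the changed group sits on it, keeping its own bonds intact.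

The rest of the skeleton is the same in both members. Each reactant is a bicyclic ester with C6 and C7 as bridgeheads. Three bridges link them: C8, which carries the carbonyl oxygen, with O5; the alkene unit of C2 and C9; and a methylene group with the quaternary carbon. In both reactions two bonds break, C6-C8 and C7-O5, and none forms. O5-C8 rises to a double bond, and C8 departs with its two oxygens as carbon dioxide. In the carbon framework, C6-C2 rises to a double bond, C9-C7 rises to a double bond, and C2-C9 drops to a single bond. The products of each reaction are carbon dioxide and a carbocycle of six ring atoms holding two conjugated double bonds, with the quaternary carbon still bearing its substituents.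

The level and the medium stay the same throughout: B3LYP-D3(BJ)/def2-SVP, in the gas phase; at 1.0 kcal/mol or less a gap counts as too close to call; both members' barriers are counted from the reactant at its lowest located minimum; one set of geometries, from B3LYP-D3(BJ)/def2-SVP, serves both kinds of energy, and the harmonic frequencies come from there too; the free energies are for 298.15 K, each molecule taken as an ideal gas at 1 atm.

The barriers in electronic energy are 32.1 kcal/mol for the methyl member and 34.8 kcal/mol for the acetyl(methyl)amino member, a gap of 2.7 kcal/mol with the methyl member as the lower.

The methyl member's barrier stands at 29.1 kcal/mol and the acetyl(methyl)amino member's at 32.6 kcal/mol in free energy; between the two lies a gap of 3.5 kcal/mol, the methyl member being the lower.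

The change from electronic energy to free energy moves the methyl member's barrier by -3.0 kcal/mol and the acetyl(methyl)amino member's by -2.2 kcal/mol; the acetyl(methyl)amino member's barrier less the methyl member's makes a gap of +2.7 kcal/mol before the change and of +3.5 kcal/mol after, a move of 0.8 kcal/mol.

Over 115 counted pairs, made of 117 reactions of this class, the same change of the kind of energy moves a barrier by 3.1 kcal/mol in the median and a pair's gap by 0.2 kcal/mol, sizes without sign; eight of ten gaps move by 0.3 kcal/mol or less; of the 26 pairs whose gap is called in electronic energy, the order in free energy is the same in 21, the reverse in none and too close to call in 5; this pair is one of those counted.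

Where a further pair of the class comes in, the gap in electronic energy carries over to free energy as it is, within 0.3 kcal/mol in eight cases of ten; against a gap's 0.2 kcal/mol, a barrier's own median move is 3.1 kcal/mol: twice as much or more; the 0.3 kcal/mol comes from the spread of the gaps' moves and says nothing of the error of the harmonic treatment.

With 0.8 kcal/mol, the move of this pair's gap lies beyond the allowance of 0.3 kcal/mol; the methyl member has the lower barrier in electronic energy and in free energy alike: the order holds.

How often such an estimate holds was counted on some computed cases of the class; for further cases it may hold less often.

Outside that comparison, on the same geometries, the more reliable ωB97M-V/def2-TZVP gives electronic barriers of 39.1 kcal/mol for the methyl member and 41.7 kcal/mol for the acetyl(methyl)amino member.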